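`Fc1ccccc1[CH2:7][OH:8].C/[CH:5]=[N:1]/C>>Fc1ccccc1[CH:7]=[O:8].C[CH2:5][NH:1]C`

`FC(F)[CH2:7][OH:8].C/[CH:5]=[N:1]/C>>FC(F)[CH:7]=[O:8].C[CH2:5][NH:1]C`

One class holds both reactions shown: taken from left to right as drawn, either one is an uncatalysed transfer of two hydrogens from an alcohol to an imine.

Both reactions have the same imine, `C/[CH:5]=[N:1]/C`, on the left-hand side, with a methyl group on C5 and another on N1, and both have the same amine, `CCNC`, on the right-hand side. Beside the imine, the 2-fluorophenyl member has the alcohol `OCc1ccccc1F`, and beside the amine it has the aldehyde `O=Cc1ccccc1F`. The difluoromethyl member has the alcohol `OCC(F)F` and the aldehyde `O=CC(F)F` in those places.

In both members, the right-hand side has two bonds that the left-hand side lacks: H7-C5 and H8-N1. Two bonds of the left-hand side are gone: H7-C7 and O8-H8. C7-O8 is drawn single on the left and double on the right, and C5-N1 is drawn double on the left and single on the right.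

The one group that is changed sits directly on C7, an atom whose bonds change, on both sides: on the alcohol carbon at the left and on the aldehyde carbon at the right. In the 2-fluorophenyl member, a ring carbon is bonded to C7, and the fluorine stands on the neighbouring ring carbon, three bonds from C7. In the difluoromethyl member, the carbon bonded to C7 carries both fluorines, each two bonds from C7.

A difference of 1.0 kcal/mol or less is too close to call; above that, the lower reaction energy is the more negative or less positive one; structures are not part of the comparison: reactants and products are the gas-phase ones in both media; only the medium changes; the reaction energies stay electronic and at B3LYP-D3(BJ)/def2-SVP; right-hand side less left-hand side, taken between the separate, relaxed molecules of the two sides: that is either member's reaction energy.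

In the gas phase, -7.5 kcal/mol is computed as the reaction energy of the 2-fluorophenyl member, 4.0 kcal/mol as that of the difluoromethyl member; the 2-fluorophenyl member's reaction energy is the lower of the two, by 11.5 kcal/mol.

The 2-fluorophenyl member's reaction energy in a conductor-like polarizable continuum model of acetonitrile amounts to -6.3 kcal/mol, the difluoromethyl member's to 5.6 kcal/mol: the 2-fluorophenyl member is lower in reaction energy by 11.9 kcal/mol.

The difference, the difluoromethyl member's reaction energy less the 2-fluorophenyl member's, is what a formal exchange would cost or give: the difluoromethyl member's reaction forwards together with the 2-fluorophenyl member's backwards.

The step from the gas phase to the conductor-like model of acetonitrile changes the reaction energy of the 2-fluorophenyl member by +1.2 kcal/mol and that of the difluoromethyl member by +1.6 kcal/mol; that takes the difference from +11.5 kcal/mol to +11.9 kcal/mol: a change of 0.4 kcal/mol.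

Within the class (133 counted pairs from 123 reactions), a pair's difference changes by a median of 0.5 kcal/mol, against 0.6 kcal/mol for a reaction energy alone, both as sizes; in eight pairs out of ten the change is 1.0 kcal/mol or less; for the 91 pairs that can be ranked in the gas phase, the ranking in the conductor-like model of acetonitrile is the same in 89, reversed in none and too close to call in 2; this pair is part of that count.

For a pair of the class that was not counted, the difference in the gas phase is kept as the estimate in the conductor-like model of acetonitrile, with 1.0 kcal/mol either way covering eight cases out of ten; the lower member stays the lower in 89 of 91 pairs that can be ranked; single reaction energies are shifted more, but less than twice as much: 0.6 kcal/mol against 0.5 kcal/mol in the median; agreement between the two settings is counted; the accuracy of the continuum model is a separate matter.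

Held against that rule, this pair's difference changes by 0.4 kcal/mol, within the rule's 1.0 kcal/mol; the ranking is the same both times: the 2-fluorophenyl member lies lower in the gas phase and in the conductor-like model of acetonitrile.

How often such an estimate holds was counted on some computed cases of the class; for further cases it may hold less often.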